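`[C@@H:7]1([C@H:10]([CH3:6])[C@H:9]([CH2:1]C)[C:5]([CH3:2])([CH3:8])[CH2:4][CH2:11]1)[CH2:3]c1ccc(C(N/C(N)=N\[H])=O)cc1`

I start with the rings. I find a benzene ring and a cyclohexane ring, and the methylene C3 joins them by bonding to C7 and to an aromatic carbon. `[C@@H:7]1([C@H:10]([CH3:6])[C@H:9]([CH2:1]C)[C:5]([CH3:2])([CH3:8])[CH2:4][CH2:11]1)[CH2:3]c1ccc(C(N/C(N)=N\[H])=O)cc1` Opposite that link, the benzene ring carries a carbonyl bound to a guanidine nitrogen. I trace the moving part around the cyclohexane ring: C9-C10-C7-C11-C4-C5. No bond forms or breaks: this is a cyclohexane ring moving out of its chair. I note that C4 and C11 carry only hydrogens. In the chair, C1 on C9 is axial, C6 on C10 is equatorial, C3 on C7 is equatorial, C8 on C5 is equatorial and C2 on C5 is axial. The origin of both energies and geometries is the neural network potential OrbMol v2.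

The forecaster began from the bare cyclohexane ring and adjusted from there, reading the start as an ordinary chair with a crowded run of substituted carbons at C5, C9, C10 and C7. The axial ethyl through C1 on C9 looked like the main source of strain, pressing on the axial hydrogens at C7 and C4 and sitting gauche to the methyls C6 and C8. The axial methyl C2 on C5 paid its own cost against the axial hydrogens at C10 and C11, though C1 and C2 lay anti and did not meet. A twist-boat promised to splay these axial groups apart, and that relief placed the end point below its value in the plain ring. The barrier gained less from this, because the saddle forces part of the ring toward eclipsing, and the forecaster supposed the path would put that flattening on the freer C11-C4 side, leaving the barrier a little under the parent value. The benzyl group on C7 was taken to swing along, and the distant acylguanidine to play no part.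

Now I turn to the calculation. The two minima are a chair and a twist-boat. The potential approximates ωB97M-V with def2-TZVPD. I follow the ring along the path. Barriers start from the starting form, as gas-phase electronic energy. I reach the transition state across a barrier of 8.5 kcal/mol. The path began from a single initial conformer. For the barrier the forecast came to 10.0 kcal/mol, 1.5 kcal/mol too high. The second minimum sits 4.4 kcal/mol above the first. From the twist-boat I count a barrier of 4.1 kcal/mol for the way back. For the end minus the start the guess came to 3.5 kcal/mol, 0.9 kcal/mol too low. The total pucker of the ring moves from 0.57 Å through 0.57 Å in the transition state to 0.80 Å. Whether this chair is the lower of the two was not computed. This is the first leg of a ring inversion; the way on to the other chair was not computed.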